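`C/[N+:8]([CH2-:3])=[CH:4]\C#N.CC(C)(C)[CH:1]=[CH2:5]`

What does exchanging the tert-butyl group on C1 of the alkene for a methoxy group do to the barrier and to the transition state of the endo cycloaddition of `[CH2-]/[N+](C)=C/C#N`? The structures come first. In `C/[N+:8]([CH2-:3])=[CH:4]\C#N` the methylene end C3 is bonded to N8, N8 carries a methyl group and is double-bonded to C4, and C4 carries the cyano group. In the alkene C5 is a bare methylene end and C1 carries the group that varies: tert-butyl in `CC(C)(C)[CH:1]=[CH2:5]` and methoxy in `CO[CH:1]=[CH2:5]`. C4-C5 and C3-C1 form in the same step, and C5-C1 and N8-C4 each drop to a single bond. The varied group sits directly on an atom that gains a bond.

From these structures the forecaster reasoned that the cyano group would pull electron density out of the ylide. It expected an electron-rich alkene to react faster. The forecaster argued that the oxygen lone pair of the methoxy group would push density strongly into the alkene. It thought that the tert-butyl group would donate only weakly and would also press against the methyl and cyano groups of the ylide. Both effects should point the same way, and the forecaster concluded that the methoxy member would have the lower barrier by a gap that it estimated.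

Unless something else is named, an energy here is an electronic energy at ωB97M-V/def2-TZVP on geometries from B3LYP-D3(BJ)/def2-SVP in the gas phase, and a barrier is counted from the separated molecules. On the direction of the effect, the blind forecast that the methoxy member would have the lower barrier does not hold: the barrier in electronic energy above the separated molecules at ωB97M-V/def2-TZVP//B3LYP-D3(BJ)/def2-SVP in the gas phase for the tert-butyl member, 5.6 kcal/mol, is lower than that for the methoxy member, 7.5 kcal/mol. The blind forecast of 3.0 kcal/mol for the gap by which the methoxy member would lie below the other, both barriers taken in electronic energy above the separated molecules at ωB97M-V/def2-TZVP//B3LYP-D3(BJ)/def2-SVP in the gas phase, came out 4.9 kcal/mol too large. Read from one member to the other, the barrier in electronic energy above the separated molecules at ωB97M-V/def2-TZVP//B3LYP-D3(BJ)/def2-SVP in the gas phase of the methoxy member lies 1.9 kcal/mol above that of the tert-butyl member.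

Now the transition states. The varied group stands on C1. The bond to look at next is C3-C1, which closes on that atom. Side by side, C3-C1 at the transition state of the tert-butyl member, 2.39 Å, is longer than that bond at the transition state of the methoxy member, 2.26 Å. At the other end of the alkene, C4-C5 at the transition state of the tert-butyl member, 2.40 Å, is shorter than that bond at the transition state of the methoxy member, 2.49 Å. Within each member the two new bonds can now be set against each other: C4-C5 at the transition state of the tert-butyl member, 2.40 Å, and C3-C1, 2.39 Å, are about the same, and C4-C5 at the transition state of the methoxy member, 2.49 Å, is longer than C3-C1, 2.26 Å.

Progress along each bond is read from bond orders: bond orders are Wiberg bond orders in the IAO basis, at B3LYP-D3(BJ)/def2-SVP. Measured this way, at the transition state of the tert-butyl member, C3-C1 and C4-C5 are about equally far along. Across the series, the two members are about the same in the share of its change in bond order that C4-C5 has made and the share of its change in bond order that C3-C1 has made, all at the transition state, and the transition state is early in both members.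

The step ends in `CN1C[C@@H](C(C)(C)C)C[C@H]1C#N` for the tert-butyl member and in `CO[C@@H]1C[C@H](C#N)N(C)C1` for the methoxy member. For these two end points, the reaction energy in electronic energy between the separate, relaxed molecules of the two sides at ωB97M-V/def2-TZVP//B3LYP-D3(BJ)/def2-SVP in the gas phase for the methoxy member, -60.9 kcal/mol, is higher than that for the tert-butyl member, -65.5 kcal/mol.

Which forming distance at the transition state goes with the barrier in this pair?

In this pair the lower barrier in electronic energy above the separated molecules at ωB97M-V/def2-TZVP//B3LYP-D3(BJ)/def2-SVP in the gas phase goes with the shorter C4-C5 distance at the transition state.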